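`Fc1c[c:6]2c(cc1-c1ccc(C(F)(F)F)cc1)[c:9]([C:8](=[O:5])[O-:1])[n:2][o:10]2`

Two bonds have to break, C8-C9 and N2-O10, in the step drawn as `Fc1c[c:6]2c(cc1-c1ccc(C(F)(F)F)cc1)[c:9]([C:8](=[O:5])[O-:1])[n:2][o:10]2>>[O:5]=[C:8]=[O:1].Fc1c[c:6]([O-:10])c([C:9]#[N:2])cc1-c1ccc(C(F)(F)F)cc1`. What has to be made between atoms that were apart? Nothing: the drawing holds no such bond. On the left, C8 carries O1 and O5 and is joined to C9 of the ring, while N2 is bonded to O10, and O10 to C6. On the right, C8 has left with both its oxygens, C9 and N2 make up the cyano group, and O10 is the anionic oxygen on C6.

The step drawn here, read from left to right, is a Kemp decarboxylation, in which a 1,2-benzisoxazole-3-carboxylate loses carbon dioxide as the N-O bond breaks, drawn as one step.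

How high is the barrier of this step? And which figure has a claim to that name, when one saddle point can be quoted in several kinds of energy, at several levels and in several media? A sceptic asks for the terms before any figure: the level is ωB97M-V/def2-TZVP//B3LYP-D3(BJ)/ma-def2-SVP (with p functions on hydrogen) in a conductor-like polarizable continuum model of acetonitrile, the energies are given in electronic energy and a barrier is counted from the minimum at the reactant end of the path, unless something else is named; the geometries were optimised in that medium too. On those terms the calculation arrives at a 26.3 kcal/mol barrier at ωB97M-V/def2-TZVP//B3LYP-D3(BJ)/ma-def2-SVP (with p functions on hydrogen) in a conductor-like polarizable continuum model of acetonitrile, in electronic energy, above the minimum at the reactant end of the path.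

What becomes of that figure once the nuclei vibrate? The next entry is a 23.5 kcal/mol barrier at ωB97M-V/def2-TZVP//B3LYP-D3(BJ)/ma-def2-SVP (with p functions on hydrogen) in a conductor-like polarizable continuum model of acetonitrile, in electronic energy with zero-point energy, above the minimum at the reactant end of the path. Thermal terms come after that, and the step then shows a 24.0 kcal/mol barrier at ωB97M-V/def2-TZVP//B3LYP-D3(BJ)/ma-def2-SVP (with p functions on hydrogen) in a conductor-like polarizable continuum model of acetonitrile, in enthalpy, above the minimum at the reactant end of the path.

The free energy of activation is the difference in Gibbs free energy between the saddle point and the starting minimum, the quantity that enters the rate constant of transition-state theory. Here the step has a 22.9 kcal/mol barrier at ωB97M-V/def2-TZVP//B3LYP-D3(BJ)/ma-def2-SVP (with p functions on hydrogen) in a conductor-like polarizable continuum model of acetonitrile, in free energy (harmonic, 1 atm), above the minimum at the reactant end of the path. What does the treatment of the low modes do to it? The answer comes as a 23.1 kcal/mol barrier at ωB97M-V/def2-TZVP//B3LYP-D3(BJ)/ma-def2-SVP (with p functions on hydrogen) in a conductor-like polarizable continuum model of acetonitrile, in free energy (low modes after Grimme, 1 atm), above the minimum at the reactant end of the path. And the standard state? The harmonic treatment now yields a 22.9 kcal/mol barrier at ωB97M-V/def2-TZVP//B3LYP-D3(BJ)/ma-def2-SVP (with p functions on hydrogen) in a conductor-like polarizable continuum model of acetonitrile, in free energy (harmonic, 1 M), above the minimum at the reactant end of the path. Its counterpart is a 23.1 kcal/mol barrier at ωB97M-V/def2-TZVP//B3LYP-D3(BJ)/ma-def2-SVP (with p functions on hydrogen) in a conductor-like polarizable continuum model of acetonitrile, in free energy (low modes after Grimme, 1 M), above the minimum at the reactant end of the path.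

Does the figure depend on the functional? On the geometries optimised at B3LYP-D3(BJ)/ma-def2-SVP (with p functions on hydrogen), the saddle point's and those of the minima on both sides, the barrier in electronic energy above the minimum at the reactant end of the path in a conductor-like polarizable continuum model of acetonitrile comes to 18.6 kcal/mol at B3LYP-D3(BJ)/ma-def2-SVP (with p functions on hydrogen), 27.4 kcal/mol at M06-2X/def2-TZVP, 22.5 kcal/mol at PBE0-D3(BJ)/def2-TZVP and 26.3 kcal/mol at ωB97M-V/def2-TZVP.

What part does the continuum play? Going from the gas phase to a conductor-like polarizable continuum model of acetonitrile at B3LYP-D3(BJ)/ma-def2-SVP (with p functions on hydrogen), both on the geometries optimised in a conductor-like polarizable continuum model of acetonitrile, in electronic energy, raises the barrier, counted from the minimum at the reactant end of the path, by 13.5 kcal/mol. For a second medium, going from the gas phase to a conductor-like polarizable continuum model of dichloromethane at B3LYP-D3(BJ)/ma-def2-SVP (with p functions on hydrogen), both on the geometries optimised in a conductor-like polarizable continuum model of acetonitrile, in electronic energy, raises the barrier, counted from the minimum at the reactant end of the path, by 12.1 kcal/mol. For a third, going from the gas phase to a conductor-like polarizable continuum model of water at B3LYP-D3(BJ)/ma-def2-SVP (with p functions on hydrogen), both on the geometries optimised in a conductor-like polarizable continuum model of acetonitrile, in electronic energy, raises the barrier, counted from the minimum at the reactant end of the path, by 13.7 kcal/mol.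

Where does the step lead? The path ends with a reaction energy of -28.8 kcal/mol at B3LYP-D3(BJ)/ma-def2-SVP (with p functions on hydrogen) in a conductor-like polarizable continuum model of acetonitrile, in electronic energy, between the minima at the two ends of the path. The same path has a reaction energy of -29.5 kcal/mol at ωB97M-V/def2-TZVP//B3LYP-D3(BJ)/ma-def2-SVP (with p functions on hydrogen) in a conductor-like polarizable continuum model of acetonitrile, in electronic energy, between the minima at the two ends of the path.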